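How high is the barrier for `C/[N+:9]([CH2-:6])=[CH:8]\C.CC[C:4]#[C:2]C>>CC[C:4]1=[C:2](C)[C@H:8](C)[N:9](C)[CH2:6]1`, and what does the transition state look like?

The first thing the forecaster thought was that the molecule with the charged nitrogen should carry a high-lying filled orbital. The step drawn here, read from left to right, is a 1,3-dipolar cycloaddition of an azomethine ylide to an alkyne. Partner A is `[CH2-:6]/[N+:9](C)=[CH:8]/C`, which bears C6, C8 and N9, and partner B is `C[C:2]#[C:4]CC`, which bears C2 and C4.

Before we go on, read the drawn atoms with me, because everything else hangs on them. C6 is a bare methylene end, and C8 carries a methyl group. On the other molecule, C2 carries a methyl group and C4 an ethyl group. C8-C2 forms and C6-C4 forms, while C8-N9 drops to a single bond and C2-C4 drops to a double bond. A five-membered ring closes around N9.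

Now follow the forecaster's reasoning on the height of the climb. The forecaster reasoned that partner B would be a poor acceptor with only methyl and ethyl groups on it. The forecaster concluded that the orbital gap would be wide for that reason. Bringing two molecules together was expected to add an entropic cost on top of the electronic barrier. Both costs were expected to enter the free-energy barrier.

The forming bonds were the next concern, and the forecaster expected them to be unequal. The forecaster expected C6-C4 to be the shorter bond because C6 should carry most of the negative charge. The forecaster thought that C8-C2 should be the longer bond, with C8 as the less nucleophilic end. Finally, the forecaster reasoned that a strongly exergonic ring closure should pass through an early transition state with long forming bonds.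

That is the whole forecast, so let us turn to the calculation and take one question at a time. Here the level is ωB97M-V/def2-TZVP//B3LYP-D3(BJ)/def2-SVP in the gas phase, energies are told in free energy (low modes after Grimme, 1 atm) and a barrier is measured from the separated molecules, save where something else is named. The path has a single stage, and its saddle point has a single imaginary frequency of 237i cm-1.

Start with the height. The two partners face a 16.8 kcal/mol barrier in free energy (low modes after Grimme, 1 atm) above the separated molecules at ωB97M-V/def2-TZVP//B3LYP-D3(BJ)/def2-SVP in the gas phase. The blind forecast of 24.0 kcal/mol for the barrier in free energy (low modes after Grimme, 1 atm) above the separated molecules at ωB97M-V/def2-TZVP//B3LYP-D3(BJ)/def2-SVP in the gas phase was 7.2 kcal/mol too high. The step as a whole comes with a reaction energy that comes to -69.1 kcal/mol in free energy (low modes after Grimme, 1 atm) between the separate, relaxed molecules of the two sides at ωB97M-V/def2-TZVP//B3LYP-D3(BJ)/def2-SVP in the gas phase.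

You may ask what the saddle point costs each partner. Bending each one into its saddle-point shape has a price, and the electronic distortion energy of partner B at B3LYP-D3(BJ)/def2-SVP in the gas phase, 6.9 kcal/mol, is larger than that of partner A, 4.0 kcal/mol. Against that price stands an electronic interaction energy of -11.9 kcal/mol between the two distorted partners at the transition state at B3LYP-D3(BJ)/def2-SVP in the gas phase.

Next, take the geometry, one forming bond at a time. The optimised structure has C8-C2 at 2.58 Å at the transition state. The forecast of 2.40 Å for C8-C2 was 0.18 Å too short. Its partner bond comes in as C6-C4 at 2.50 Å. The forecast of 2.20 Å for C6-C4 was 0.30 Å too short. For scale, the path ends with C8-C2 at 1.54 Å at the product end of the path and C6-C4 at 1.52 Å.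

Lengths alone leave one question open, and that is how far the bonding has come, so we need one more convention. Bond orders are Wiberg bond orders in the IAO basis and charges are IAO charges, at B3LYP-D3(BJ)/def2-SVP. C8-C2 has covered 17% of the way to its product bond order at the transition state, and C6-C4 has covered 19% of the way to its product bond order. The bonds present in the partners from the outset show a bond order of 2.59 for C2-C4, a bond order of 1.35 for C8-N9 and a bond order of 1.32 for C6-N9. Electrons have moved as well: partner A has given up 0.12 e of charge at the transition state, and partner B has taken up 0.12 e of charge at the transition state.

Now put the question of position. The two forming bonds have made 18% of their change in bond order on average at the transition state. The blind forecast that the transition state would be early holds: the saddle point is early.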